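Every nitrogen in this reaction carries a methyl group, and each carbon of the alkyne carries one hydrogen and nothing else: `C/[N:6]=[N+:5](\C)[N-:8]C.[CH:3]#[CH:9]>>C[N:6]1[N:5](C)[N:8](C)[CH:9]=[CH:3]1`. A synthetic chemist reads the left side along the nitrogen chain. N6 stands at one end of it, with its methyl group and a double bond to N5. N5 stands in the middle, with its own methyl group and the formal plus charge. N8 stands at the other end, with a methyl group and the formal minus charge, and a single bond joins it to N5. So the three nitrogens make an open chain, and none of them bears a hydrogen. The other partner is acetylene, with C3 joined to C9 by a triple bond. Its two carbons carry the same groups, so the drawing gives neither end of the alkyne a group of its own.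

Now the right side of the drawing. It shows a ring of five atoms, running N6, N5, N8, C9, C3 and back to N6. N6 ends up on C3 and N8 ends up on C9, while N5 takes no bond to carbon. All three methyl groups are still on their nitrogens, each ring carbon still holds its hydrogen, and no atom in the product bears a formal charge. Both new bonds, N6-C3 and N8-C9, form in the same step. At the saddle point the reacting atoms form a ring of five atoms. How high is the barrier to that step?

Energies are electronic, at B3LYP-D3(BJ)/def2-SVP; the barrier is counted from the complex of the two partners; each number in a solvent rests on single points at the gas-phase geometries and is set against the gas phase; 0.5 kcal/mol or less counts as about the same. The calculation gives this ring closure a barrier of 19.3 kcal/mol in the gas phase. In the conductor-like model acetonitrile raises the barrier by 2.2 kcal/mol and toluene raises it by 1.2 kcal/mol. In SMD acetonitrile raises the barrier by 1.8 kcal/mol and toluene raises it by 0.5 kcal/mol: the second counts as about the same as in the gas phase. The two continuum models part most for toluene: SMD gives a barrier 0.7 kcal/mol lower than the conductor-like model. By charge is meant the IAO charge. The labelled atoms are the three chain nitrogens N6, N5 and N8 and the two alkyne carbons C3 and C9; at them N6-C3 and N8-C9 form, N6-N5 drops to a single bond, and C3-C9 goes from a triple bond to the double bond of the ring. Signs aside, the labelled atoms bear 0.22 e less charge at the transition state than at the reactant end of the path. Of every 100 steps computed alike whose labelled atoms bear over 0.10 e less charge, signs aside, at the transition state, acetonitrile in the conductor-like model lowers the barrier in 31, leaves it about the same in 36 and raises it in 33: this step is one of the 33 with the higher barrier; in SMD acetonitrile raises this step's barrier.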